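One ring, two exits. I begin at the fork: two paths set out from the same starting structure and differ in the alkene they leave behind. The path to the E-alkene is drawn as `C[C@:5]1(c2ccco2)[CH:1]=[CH:7][C:6]1=O>>C/[C:5](c1ccco1)=[CH:1]\[CH:7]=[C:6]=O`. The path to the Z-alkene is drawn as `C[C@@:5]1(c2ccco2)[CH:1]=[CH:7][C:6]1=O>>C/[C:5](c1ccco1)=[CH:1]/[CH:7]=[C:6]=O`. The two drawings of the starting structure are mirror images, but either enantiomer can take either path.

I read the start. It is a four-membered ring. I walk round it: C5 to C1, C1 to C7, C7 to C6, C6 back to C5. C6 carries the carbonyl oxygen. C1 and C7 share the ring's double bond. C5 holds two groups outside the ring, a methyl group and a furan ring.

Now the bonds, one at a time. C6-C5 breaks. That is the only bond lost outright, and the ring is gone with it. C1-C5 rises to a double bond. C7-C1 drops to a single bond. C6-C7 rises to a double bond. So C6 ends up doubly bonded to C7 and to its oxygen, and the open chain carries a ketene end.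

I check these changes against the second drawing. They are the same. The bond labels cannot tell the two paths apart, so I need the names of the products. Across C5-C1 in the E-alkene, the furan ring and C7 stand on opposite sides. In the Z-alkene they stand on the same side, and the methyl group takes the opposite side. The connectivity is identical. The fork lies in that one double bond.

That leaves me with questions. How do the two products compare in energy? How high is the barrier on each path? Where on each path does the transition state lie? Do the two atoms that part, C6 and C5, differ in charge between the paths?

Energies come next, and I fix their terms. What follows is electronic energy at ωB97M-V/def2-TZVP on geometries from B3LYP-D3(BJ)/def2-SVP in the gas phase wherever nothing else is named, with each barrier counted from the minimum at the reactant end of the path.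

I take the product ends of the two paths. The reaction energy in electronic energy between the minima at the two ends of the path at ωB97M-V/def2-TZVP//B3LYP-D3(BJ)/def2-SVP in the gas phase on the E-alkene path, -5.6 kcal/mol, and that on the Z-alkene path, -5.6 kcal/mol, are about the same.

Now I go to the saddle points. Each path has one transition state between the ring and the open chain, and I want the height of each. From the E-alkene path to the Z-alkene path the barrier in electronic energy above the minimum at the reactant end of the path at ωB97M-V/def2-TZVP//B3LYP-D3(BJ)/def2-SVP in the gas phase goes up by 2.4 kcal/mol, from 26.3 kcal/mol to 28.7 kcal/mol. On the fork itself, the E-alkene path is favoured over the Z-alkene path, of the paths computed.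

Next I look inside the two transition states. I need the terms for charges and bonds. The charges are IAO charges and the bond orders are of Wiberg's kind, in the IAO basis, at B3LYP-D3(BJ)/def2-SVP. As for the place of the saddle point along each path, the transition state is late in both paths.

I turn to the atoms of the breaking bond. Do C6 and C5 carry different charges on the two paths? The two paths are about the same in the charge on C6 and the charge on C5, all at the transition state.

One question remains: how far does the gap hang on the method? I go back to the method that made the geometries and read its barriers on their own. The E-alkene path has a barrier on the E-alkene path of 20.8 kcal/mol in electronic energy above the minimum at the reactant end of the path at B3LYP-D3(BJ)/def2-SVP in the gas phase. The Z-alkene path has a barrier on the Z-alkene path of 24.1 kcal/mol in electronic energy above the minimum at the reactant end of the path at B3LYP-D3(BJ)/def2-SVP in the gas phase.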